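`COC(OC)[N+:5]([BH-:8](C)C)=[CH2:1]`

In the structures as drawn, three groups sit on N5: the methylene carbon C1, the boron B8 with its two methyl groups, and a carbon bearing one hydrogen and two methoxy groups; the reaction is `COC(OC)[N+:5]([BH-:8](C)C)=[CH2:1]>>COC(OC)[N:5]([B:8](C)C)[CH3:1]`. As drawn, from left to right, this step is a hydride shift from boron to carbon in the Lewis adduct of a borane and an imine. The step starts from the Lewis adduct of the borane and the imine, and the B-N bond stays; the saddle point and the path are computed here for that adduct alone, in the gas phase. In the reactant, N5 carries the formal positive charge and is joined to C1 by a double bond. Its single bond to B8 leads to a boron with the formal negative charge. B8 has four neighbours: N5, two methyl carbons and H8, the only hydrogen on boron. C1 bears two hydrogens and is bonded to no other heavy atom than N5. H8 passes from B8 to C1: the B8-H8 bond breaks and the H8-C1 bond forms. The C1-N5 bond drops to a single bond. In the product, C1 is a methyl carbon with three hydrogens, one of them the former H8. N5 has three single bonds and carries no formal charge. B8 has three neighbours and carries no formal charge either. The zero of every barrier is the reactant at its lowest located minimum; nothing was optimised in a solvent model: the gas-phase geometries are kept, and the energy in such a model is computed on them as they are; the level is B3LYP-D3(BJ)/def2-SVP throughout, and the kind of energy is electronic. This step's barrier is 27.6 kcal/mol in the gas phase and 28.5 kcal/mol in a conductor-like polarizable continuum model of toluene: a change of +0.9 kcal/mol. With 108 steps of this class counted, the same change of medium shifts the barrier by +1.4 kcal/mol in the median, and by +1.0 kcal/mol to +1.8 kcal/mol in eight of ten; this step belongs to those counted and lies below that span. Should a further step of the class come up, its barrier in the gas phase plus 1.4 kcal/mol stands for the one in the conductor-like model of toluene, the margin being 0.4 kcal/mol, the span's greatest distance from the median; the margin is as wide as the shift scatters in the class and says nothing of a model's accuracy. Taking this step as the case, 27.6 kcal/mol plus 1.4 kcal/mol is 29.0 kcal/mol; computed in the conductor-like model of toluene, the barrier is 28.5 kcal/mol, a distance of 0.5 kcal/mol, outside the margin; with nothing added the gap would be 0.9 kcal/mol.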